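`[CH:9]#[N+:8][NH-:2].N#CC1=CC(=O)[CH:5]=[CH:7]C1=O`

The ring to watch has five atoms: C9, N8 and N2 from `[CH:9]#[N+:8][NH-:2]`, and C5 and C7 from `N#CC1=CC(=O)[CH:5]=[CH:7]C1=O`. The two new bonds close that ring, and what is drawn on the right is `N#CC1=CC(=O)[C@@H:5]2[CH:9]=[N:8][NH:2][C@@H:7]2C1=O`.

As drawn, from left to right, this step is a 1,3-dipolar cycloaddition of a nitrile imine to an alkene.

Left side of the drawing, then. C9 carries one hydrogen and is drawn with a triple bond to N8, which bears the positive charge. N2 carries one hydrogen and the negative charge, and it is joined to N8 by a single bond. In the other partner, C5 and C7 are the two carbons of a double bond inside a six-membered ring. That ring holds two carbonyl groups, one next to C5 and one next to C7, and its other double bond carries the cyano group.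

Two bonds form: C9-C5 and N2-C7. C5-C7 drops to a single bond. C9-N8 is drawn triple on the left and double on the right, and the right side shows formal charges on neither N8 nor N2. There, C5 and C7 each carry one hydrogen and belong to both rings.

Note to self: keep the conventions straight. What follows is electronic energy at B3LYP-D3(BJ)/def2-SVP in the gas phase wherever nothing else is named, with each barrier counted from the complex of the two partners. Bond orders are Wiberg bond orders in the IAO basis and charges are IAO charges.

The two distances to read along the path are C9-C5 and N2-C7, each with its bond order beside it. At 2% of the stretch of the path in which the bonds change the electronic energy at B3LYP-D3(BJ)/def2-SVP in the gas phase is 2.6 kcal/mol above the complex of the two partners, with C9-C5 at 2.77 Å (bond order 0.05), N2-C7 at 2.71 Å (0.06).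

Now the saddle point. Where on the stretch does the transition state lie? The transition state lies at 37% of the stretch of the path in which the bonds change. How far have the bond changes come there? Judged by how far the bond changes have come at the transition state, 24% on average (under 40% early, over 60% late), the transition state is early; the per cent of the stretch says where it lies on the way, which is another measure. And how high is the climb to it? In the calculation the climb comes out as a 6.3 kcal/mol barrier in electronic energy above the complex of the two partners at B3LYP-D3(BJ)/def2-SVP in the gas phase. Right beside it stands a 7.6 kcal/mol barrier in electronic energy above the complex of the two partners at ωB97M-V/def2-TZVP//B3LYP-D3(BJ)/def2-SVP in the gas phase.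

The path has a single stage.

Where do C9-C5 and N2-C7 stand near the close of the stretch? At 97% of the stretch of the path in which the bonds change the electronic energy at B3LYP-D3(BJ)/def2-SVP in the gas phase is 38.4 kcal/mol below the complex of the two partners, with C9-C5 at 1.55 Å (bond order 0.94), N2-C7 at 1.64 Å (0.87). At 97% of that stretch the path is not yet at its end: the energy there lies 8.2 kcal/mol above the minimum at the product end of the path. The calculation gives a reaction energy of -46.6 kcal/mol in electronic energy between the minima at the two ends of the path at B3LYP-D3(BJ)/def2-SVP in the gas phase.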